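`COC(=O)C[N+:5]([BH-:2](C)C)=[C:6](C)C`

How much does the barrier of one reaction step depend on the group attached at N5?

One member, the (methoxycarbonyl)methyl case, serves to define the step: `COC(=O)C[N+:5]([BH-:2](C)C)=[C:6](C)C>>COC(=O)C[N:5]([B:2](C)C)[CH:6](C)C`. Read from left to right, the drawing starts from a molecule with a formal negative charge on B2 and a formal positive charge on N5. B2 bears two methyl groups and H2, and it is bonded to N5. N5 is doubly bonded to C6, and C6 carries two methyl groups. On the right-hand side both formal charges are gone: B2 keeps its two methyl groups and its bond to N5, and C6 now carries the former H2 beside its two methyl groups. H2-C6 forms and B2-H2 breaks. C6-N5 drops to a single bond in the same step. The hydrogen passes from boron to carbon, and both of these atoms are attached to N5. The same description applies to every member of the series.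

The skeleton is common to all four reactants, and the one place of difference is the group on N5, here a methylene carbon bearing an ester group. The other reactants are `C[BH-:2](C)[N+:5](=[C:6](C)C)c1ccoc1`, the 3-furyl member, `CC[N+:5]([BH-:2](C)C)=[C:6](C)C`, the ethyl member, and `COC[N+:5]([BH-:2](C)C)=[C:6](C)C`, the methoxymethyl member. N5 stands one bond from B2 and one bond from C6, so the varied group sits directly on the atom that links the two ends of the hydrogen's path, yet no bond of that group is drawn as forming or breaking.

As drawn, the members fall into two groups. In three of them N5 is bonded to a methylene carbon: ethyl, methoxymethyl and (methoxycarbonyl)methyl. These three differ at the next atom out, where the methylene carbon bears a methyl carbon, the oxygen of a methoxy group or the carbonyl carbon of an ester group, respectively. In the 3-furyl member N5 is bonded directly to a carbon of a five-membered ring of four carbons and one oxygen, and that ring carbon is separated from the ring oxygen by one other ring carbon.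

Two questions are open. How high is the step for each member, and do the groups just drawn sort the barriers? And which other quantity changes from member to member along with the barrier?

Energies are given in electronic energy at ωB97M-V/def2-TZVP//B3LYP-D3(BJ)/def2-SVP in the gas phase, unless something else is named, and a barrier is counted from the reactant at its lowest located minimum. The four members line up in rising order of the barrier in electronic energy above the reactant at its lowest located minimum at ωB97M-V/def2-TZVP//B3LYP-D3(BJ)/def2-SVP in the gas phase: the (methoxycarbonyl)methyl member, 23.6 kcal/mol, and the methoxymethyl member, 23.8 kcal/mol, about the same; the ethyl member, 25.1 kcal/mol, and the 3-furyl member, 25.4 kcal/mol, about the same. Over the series the spread is a range of 1.8 kcal/mol between the lowest and the highest value of the barrier in electronic energy above the reactant at its lowest located minimum at ωB97M-V/def2-TZVP//B3LYP-D3(BJ)/def2-SVP in the gas phase in the series. Beside it stands a range of 1.7 kcal/mol between the lowest and the highest value of the barrier in electronic energy above the reactant at its lowest located minimum at B3LYP-D3(BJ)/def2-SVP in the gas phase in the series.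

Now one quantity at a time, starting with the reaction energy. The four products differ from one another at N5 alone, and the calculation arranges the members in rising order of the reaction energy in electronic energy between the reactant and the product, each at its lowest located minimum at ωB97M-V/def2-TZVP//B3LYP-D3(BJ)/def2-SVP in the gas phase: the 3-furyl member, -32.8 kcal/mol, and the methoxymethyl member, -32.1 kcal/mol, about the same; the (methoxycarbonyl)methyl member, -30.7 kcal/mol, and the ethyl member, -29.7 kcal/mol, about the same.

Next comes the geometry of the saddle point. The two distances that describe the moving hydrogen are H2-C6 and B2-H2. The optimised structures have H2-C6 at 1.90 Å and B2-H2 at 1.27 Å at the transition state of the (methoxycarbonyl)methyl member and H2-C6 at 1.90 Å and B2-H2 at 1.26 Å at the transition state of the 3-furyl member. The other two members have H2-C6 at 1.88 Å and B2-H2 at 1.27 Å at the transition state of the ethyl member and H2-C6 at 1.91 Å and B2-H2 at 1.27 Å at the transition state of the methoxymethyl member.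

Distances alone give no measure of bonding, and a convention is needed for that: the bond orders are of Wiberg's kind, in the IAO basis and the charges are IAO charges, at B3LYP-D3(BJ)/def2-SVP. Where along the path does the saddle point stand? The transition state is early in all four members. How much of its change in bond order has each drawn bond made there? For the forming bond, H2-C6 has made 13% of its change in bond order at the transition state of the (methoxycarbonyl)methyl member, and H2-C6 has made 11% of its change in bond order at the transition state of the 3-furyl member. In the remaining two members, H2-C6 has made 12% of its change in bond order at the transition state of the ethyl member, and H2-C6 has made 13% of its change in bond order at the transition state of the methoxymethyl member. The breaking bond has its own figures: B2-H2 has made 19% of its change in bond order at the transition state of the (methoxycarbonyl)methyl member, and B2-H2 has made 18% of its change in bond order at the transition state of the 3-furyl member. Then, for the other two, B2-H2 has made 20% of its change in bond order at the transition state of the ethyl member, and B2-H2 has made 19% of its change in bond order at the transition state of the methoxymethyl member.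

The remaining quantity is charge, taken member against member, and it begins at C6, the atom that takes up H2. The saddle points carry 0.32 e on C6 at the transition state of the (methoxycarbonyl)methyl member and 0.30 e on C6 at the transition state of the 3-furyl member. The other two saddle points carry 0.30 e on C6 at the transition state of the ethyl member and 0.32 e on C6 at the transition state of the methoxymethyl member. And on B2, the atom that gives up H2? The same saddle points carry 0.06 e on B2 at the transition state of the (methoxycarbonyl)methyl member and 0.07 e on B2 at the transition state of the 3-furyl member. Beside these stand 0.06 e on B2 at the transition state of the ethyl member and 0.05 e on B2 at the transition state of the methoxymethyl member.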